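A: The forecaster saw the structures, the bonds that change and what was asked. It saw no number of the calculation. The reaction as drawn is `c1(F)cccc(F)c1-c1cn[c:1](n1-c1ccc(cc1F)Cl)[Cl:2].c1ccc[n-:3]1>>c1(c(-n2[c:1](ncc2-c2c(F)cccc2F)-[n:3]2cccc2)ccc(Cl)c1)F.[Cl-:2]`.

B: What can be read off that drawing?

A: C1 bears Cl2 and stands between the two nitrogens of a five-membered ring. One of these nitrogens carries a phenyl ring with a fluorine and a chlorine. The carbon next to that nitrogen carries a phenyl ring with two fluorines. The pyrrolide is a five-membered ring too, with the negative charge drawn on N3. C1-N3 forms and C1-Cl2 breaks. In the products C1 bears N3, and Cl2 stands alone as chloride.

What happens here is an attack by an anion on a halogen-bearing aromatic carbon.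

B: What did the forecaster reason about the barrier?

A: The forecaster reasoned that C1 would be the most electrophilic position of its ring. It thought that the two outer rings would help to hold the incoming negative charge. The forecaster judged the pyrrolide to be a delocalized anion and mistook it for a weakly basic one, though it is a fairly strong base, and from that premise it concluded that this anion would be no strong nucleophile. It expected contacts between the anion and the hydrogens of the substrate to be partly given up at the transition state. It argued that chloride would be a good leaving group. It reasoned that forming the more stable chloride ion should lower the barrier.

B: And the two changing bonds at the transition state?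

A: The forecaster expected C1-Cl2 to be clearly stretched from its normal length. It expected C1-N3 to be fairly advanced, since the ring carbon would have to pyramidalize before chloride could depart.

B: What stands against that?

A: Counting starts at the two partners' complex, in gas-phase free energy (298 K, 1 atm, low modes treated after Grimme), save where noted. A neural network potential named OrbMol v2 supplied both geometries and energies.

B: How high does the barrier lie, then?

A: The step has an 11.7 kcal/mol barrier. The blind forecast of 18.0 kcal/mol for the barrier was 6.3 kcal/mol too high. The path was followed from one starting conformer.

B: And the energy of the whole step?

A: The calculation gives a reaction energy that comes to -40.6 kcal/mol from one end of the path to the other, with the products still together as one complex.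

B: Now the bond to the pyrrolide.

A: Charges and Wiberg bond orders were taken from GFN2-xTB. The optimised structure has C1-N3 of length 2.04 Å at the transition state. The forecast of 1.85 Å for C1-N3 ended up 0.19 Å too short. Beside that length stands a bond order of 0.35 for C1-N3. The product shows C1-N3 measuring 1.40 Å at the product end.

B: And the bond to chlorine?

A: The reactant side has C1-Cl2 measuring 1.70 Å at the reactant end. Next come a bond order of 0.93 for C1-Cl2 at the transition state and C1-Cl2 at 1.75 Å at the saddle. The forecast of 2.10 Å for C1-Cl2 was 0.35 Å too long. The potential was fitted to ωB97M-V in def2-TZVPD. A fit to DFT on similar steps lowered the energy of the saddle point by three tenths of a kcal/mol.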